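Notes to self on this step. The forecaster could see the structures, the bonds that change, the level, the medium and the question; it could see no number from the calculation.

The step as drawn: `c1ccc([N-:2][N+:3]#[CH:6])cc1.CC[C:8]#[CH:7]>>CC[c:8]1[cH:6][n:3][n:2](-c2ccccc2)[cH:7]1`. As drawn, from left to right, this step is a 1,3-dipolar cycloaddition of a nitrile imine to an alkyne. Partner A is `[CH:6]#[N+:3][N-:2]c1ccccc1`, which bears N2, N3 and C6, and partner B is `[CH:7]#[C:8]CC`, which bears C7 and C8.

Reading the drawing: N2 carries the phenyl ring and is joined to N3, and N3 is joined to C6, which carries one hydrogen. So N2, N3 and C6 make a chain of three atoms, with a formal negative charge on N2 and a formal positive charge on N3. In the alkyne, C7 is the end carbon with one hydrogen and C8 carries the ethyl group. Two bonds form, C6-C8 and N2-C7, and they close a five-membered ring of C6, N3, N2, C7 and C8. The product has the phenyl group on N2 and the ethyl group on C8.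

The forecaster pictured both bonds closing in one transition state. It reasoned that the ring product should lie strongly downhill, and that the transition state should therefore still resemble the separated partners. The forecaster argued that the phenyl group on N2 would make that end of the dipole the weaker nucleophile. It expected C6 to be the stronger nucleophile and C6-C8 to be more advanced than N2-C7 at the transition state. The forecaster judged that this dipole should be a reactive one, and that the alkyne should be a good partner. It expected attack at the ethyl-bearing carbon C8 to add some cost to the barrier.

Now to the calculation, starting with the geometry of the saddle point. The optimised structure has C6-C8 measuring 2.29 Å at the transition state. The forecast of 2.20 Å for C6-C8 came out 0.09 Å too short, which counts as a hit. The second new bond comes in with N2-C7 measuring 2.48 Å. The forecast of 2.45 Å for N2-C7 came out 0.03 Å too short, which counts as a hit. In the finished ring the path ends with C6-C8 measuring 1.43 Å at the product end of the path and N2-C7 measuring 1.37 Å.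

By bond order is meant the Wiberg bond order in the IAO basis, by charge the IAO charge, at B3LYP-D3(BJ)/def2-SVP. How far have the new bonds come? The saddle point carries C6-C8 with a bond order of 0.24 at the transition state and N2-C7 with a bond order of 0.17. C6-C8 has covered 18% of the way to its product bond order, and N2-C7 has covered 14% of the way to its product bond order. The two forming bonds have made 16% of their change in bond order on average. C6-C8 and N2-C7 are about equally far along at the transition state. The bonds inside the partners sit at N3-N2 with a bond order of 1.43 at the transition state, C6-N3 with a bond order of 2.12 and C8-C7 with a bond order of 2.63. Turning to the look of the saddle point, the blind forecast that the transition state would be early holds: the saddle point is early. Along the whole route, the path has a single stage.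

For the frontier orbitals of the pair, the gap from the HOMO of partner A to the LUMO of partner B at B3LYP-D3(BJ)/def2-SVP, 6.9 eV, is larger than the gap from the HOMO of partner B to the LUMO of partner A at B3LYP-D3(BJ)/def2-SVP, 5.8 eV.

Then the energies. A convention for what comes next: unless the sentence names something else, read every energy as electronic energy at ωB97M-V/def2-TZVP on geometries from B3LYP-D3(BJ)/def2-SVP in the gas phase and every barrier as measured from the separated molecules. Getting each partner into its saddle-point geometry has a price, and the electronic distortion energy of partner B at B3LYP-D3(BJ)/def2-SVP in the gas phase, 5.2 kcal/mol, is smaller than that of partner A, 10.5 kcal/mol. Set against that price is an electronic interaction energy of -9.1 kcal/mol between the two distorted partners at the transition state at B3LYP-D3(BJ)/def2-SVP in the gas phase. The step as a whole carries a reaction energy of -108.2 kcal/mol in electronic energy between the separate, relaxed molecules of the two sides at ωB97M-V/def2-TZVP//B3LYP-D3(BJ)/def2-SVP in the gas phase.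

Last comes the climb itself. A first figure is a 6.5 kcal/mol barrier in electronic energy above the separated molecules at B3LYP-D3(BJ)/def2-SVP in the gas phase. The figure to judge by is a 9.9 kcal/mol barrier in electronic energy above the separated molecules at ωB97M-V/def2-TZVP//B3LYP-D3(BJ)/def2-SVP in the gas phase. The blind forecast of 13.0 kcal/mol for the barrier in electronic energy above the separated molecules at ωB97M-V/def2-TZVP//B3LYP-D3(BJ)/def2-SVP in the gas phase came out 3.1 kcal/mol too high.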